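Start with the groups on the drawing: `C[C:2]#[N+:5][N-:4]c1ccc(C#N)cc1.COC(=O)[C:8]#[N:7]>>COC(=O)[c:8]1[n:4](-c2ccc(C#N)cc2)[n:5][c:2](C)[n:7]1`. As drawn, from left to right, this step is a 1,3-dipolar cycloaddition of a nitrile imine to a cyano group. The nitrile imine on the left offers a three-atom chain of C2, N5 and N4. C2 carries a methyl group and is joined to N5 by a triple bond. N5 bears the formal plus charge and N4 the formal minus charge. N4 carries a phenyl ring, and that ring has a cyano group of its own para to N4. The other molecule on the left is a methyl ester whose carbonyl carbon is bonded directly to C8, the carbon of the cyano group that reacts. C8 is joined to N7 by a triple bond, and N7 has no other neighbour.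

On the right stands a single molecule, with no atom left over from either side. Its new ring has five members, three nitrogens and two carbons, which makes it a triazole. Going round it from C2, the atoms are N5, N4, C8 and N7, and N7 closes back to C2. Two bonds are new on this side. C2-N7 forms between the carbon with the methyl group and the bare nitrogen of the reacting cyano group. N4-C8 forms between the nitrogen with the aryl ring and the carbon with the ester group. C2-N5 is drawn triple on the left and as a ring bond on the right. N7-C8 is likewise drawn triple on the left and as a ring bond on the right. The formal charges on N4 and N5 are gone, and the product is drawn with none.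

By reaction energy is meant the difference between the separate, relaxed molecules of the two sides; electronic energies in the gas phase are used throughout; the two levels differ in how the energy is computed, not in the structures: the geometries are those of B3LYP-D3(BJ)/def2-SVP. The reaction energy of this step is -74.1 kcal/mol at B3LYP/def2-SVP, -81.0 kcal/mol at B3LYP-D3(BJ)/def2-SVP, a shift of -6.9 kcal/mol. Among the 76 steps counted for this class, the median shift is -6.4 kcal/mol, with eight of ten between -7.6 kcal/mol and -4.6 kcal/mol; this step, not one of those counted, lies inside that span. On a further step of the class, the reaction energy at B3LYP-D3(BJ)/def2-SVP is estimated as the one at B3LYP/def2-SVP less 6.4 kcal/mol; 1.8 kcal/mol is the margin, as far as that span reaches from the median; such a margin covers the move from one level to the other and says nothing of the error left at the second. Worked on this step, -74.1 kcal/mol less 6.4 kcal/mol makes -80.5 kcal/mol, where B3LYP-D3(BJ)/def2-SVP gives -81.0 kcal/mol; the difference, 0.5 kcal/mol, is inside the margin; the rule aside, 6.9 kcal/mol separates the value at B3LYP/def2-SVP from the value at B3LYP-D3(BJ)/def2-SVP.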